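How high is the barrier of this step, and which of its many numbers do I quote?

Let us begin with the groups on the reacting atoms, in `C[N:5](C)C.C[N+:2](C)(C)[CH3:6]>>C[N+:5](C)(C)[CH3:6].C[N:2](C)C`. N5 carries three methyl groups and no formal charge. N2 carries three methyl groups as well, plus the methyl carbon C6, and it bears a formal positive charge. C6 has three hydrogens and its bond to N2. Now read across the arrow: the right side holds the same two molecules as the left, with N5 and N2 trading roles. N5-C6 forms and C6-N2 breaks.

The step drawn here, read from left to right, is a bimolecular transfer of an alkyl group from an onium salt to an amine.

Before any calculation, what could one say from the drawing alone? The forecaster reasoned that both sides held the same molecules with their labels swapped, so it concluded that their energies must be identical. For the barrier, it pictured C6 midway between the two nitrogens with its hydrogens flattened. The forecaster assumed that one positive charge would be spread over both nitrogens. It reasoned that the methyl groups on the two nitrogens would have to avoid one another, and that the energy must pay for stretching the old bond while the new one was only partly made. The forecaster argued that the medium should favour the localised cation slightly over the spread-out charge, which it thought would nudge the barrier upward.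

Now we need numbers, and numbers need a convention. Unless something else is named, barriers are counted from the separated molecules and given in electronic energy, in a conductor-like polarizable continuum model of acetonitrile, at ωB97M-V/def2-TZVP//B3LYP-D3(BJ)/ma-def2-SVP (with p functions on hydrogen); the geometries were optimised in that medium too.

For the climb to the saddle point, the calculation gives a 24.3 kcal/mol barrier above the separated molecules, in electronic energy at ωB97M-V/def2-TZVP//B3LYP-D3(BJ)/ma-def2-SVP (with p functions on hydrogen) in a conductor-like polarizable continuum model of acetonitrile. The blind forecast of 26.0 kcal/mol for the barrier in electronic energy above the separated molecules at ωB97M-V/def2-TZVP//B3LYP-D3(BJ)/ma-def2-SVP (with p functions on hydrogen) in a conductor-like polarizable continuum model of acetonitrile turned out 1.7 kcal/mol too high, which counts as a hit.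

That is one barrier, and you asked which to quote, so let us walk through the kinds of energy. The first move away from the bare electronic energy brings in the vibrations at their zero point, and the step then has a 24.0 kcal/mol barrier above the separated molecules, in electronic energy with zero-point energy at ωB97M-V/def2-TZVP//B3LYP-D3(BJ)/ma-def2-SVP (with p functions on hydrogen) in a conductor-like polarizable continuum model of acetonitrile.

The enthalpy of activation is the difference in enthalpy between the transition state and the starting molecules, which counts the thermal energy of the vibrating and moving molecules on top of their electronic and zero-point energy. Its value here is a 24.3 kcal/mol barrier above the separated molecules, in enthalpy at ωB97M-V/def2-TZVP//B3LYP-D3(BJ)/ma-def2-SVP (with p functions on hydrogen) in a conductor-like polarizable continuum model of acetonitrile.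

Free energy comes next, starting with a 34.0 kcal/mol barrier above the separated molecules, in free energy (harmonic, 1 atm) at ωB97M-V/def2-TZVP//B3LYP-D3(BJ)/ma-def2-SVP (with p functions on hydrogen) in a conductor-like polarizable continuum model of acetonitrile. The treatment of the low modes is a further choice, and it leads to a 34.7 kcal/mol barrier above the separated molecules, in free energy (low modes after Grimme, 1 atm) at ωB97M-V/def2-TZVP//B3LYP-D3(BJ)/ma-def2-SVP (with p functions on hydrogen) in a conductor-like polarizable continuum model of acetonitrile. The standard state is the final choice, and changing it brings a 32.1 kcal/mol barrier above the separated molecules, in free energy (harmonic, 1 M) at ωB97M-V/def2-TZVP//B3LYP-D3(BJ)/ma-def2-SVP (with p functions on hydrogen) in a conductor-like polarizable continuum model of acetonitrile. With both choices made, the step stands at a 32.8 kcal/mol barrier above the separated molecules, in free energy (low modes after Grimme, 1 M) at ωB97M-V/def2-TZVP//B3LYP-D3(BJ)/ma-def2-SVP (with p functions on hydrogen) in a conductor-like polarizable continuum model of acetonitrile.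

Now keep the structures fixed and vary the method instead. One set of structures, the saddle point and the minima on both sides as optimised at B3LYP-D3(BJ)/ma-def2-SVP (with p functions on hydrogen), gives a barrier in electronic energy above the separated molecules in a conductor-like polarizable continuum model of acetonitrile of 19.9 kcal/mol at B3LYP-D3(BJ)/ma-def2-SVP (with p functions on hydrogen), 20.3 kcal/mol at B3LYP-D3(BJ)/def2-TZVP, 24.6 kcal/mol at M06-2X/def2-TZVP, 24.6 kcal/mol at ωB97X-D/def2-TZVP and 24.3 kcal/mol at ωB97M-V/def2-TZVP.

Last, where does the step lead? The path ends on a 0.0 kcal/mol reaction energy between the minima at the two ends of the path, in electronic energy at ωB97M-V/def2-TZVP//B3LYP-D3(BJ)/ma-def2-SVP (with p functions on hydrogen) in a conductor-like polarizable continuum model of acetonitrile. The same minima carry a 0.0 kcal/mol reaction energy between the minima at the two ends of the path, in electronic energy at B3LYP-D3(BJ)/ma-def2-SVP (with p functions on hydrogen) in a conductor-like polarizable continuum model of acetonitrile. The separate molecules show a 0.0 kcal/mol reaction energy between the separate, relaxed molecules of the two sides, in electronic energy at ωB97M-V/def2-TZVP//B3LYP-D3(BJ)/ma-def2-SVP (with p functions on hydrogen) in a conductor-like polarizable continuum model of acetonitrile. The blind forecast of 0.0 kcal/mol for the reaction energy in electronic energy between the separate, relaxed molecules of the two sides at ωB97M-V/def2-TZVP//B3LYP-D3(BJ)/ma-def2-SVP (with p functions on hydrogen) in a conductor-like polarizable continuum model of acetonitrile turned out exactly right, which counts as a hit.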